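If `C#[N+][NH-]` adds to `C=C(C)CC#N`, which way round does the ring close?

Good question, and it helps to read the drawings slowly. Both paths start from the same pair of molecules, which with labels are `[CH:4]#[N+:8][NH-:6]` and `C[C:7](CC#N)=[CH2:2]`. In the one, the reacting ends are C4 and N6, with N8 between them. In the other, the double bond joins C2, the methylene end, to C7, and C7 carries the methyl group and the cyanomethyl group.

Two new bonds form in either case, and the paths differ in which end goes to which. The substituted carbon at carbon path is drawn as `[CH:4]#[N+:8][NH-:6].C[C:7](CC#N)=[CH2:2]>>C[C@@:7]1(CC#N)[CH:4]=[N:8][NH:6][CH2:2]1`. There C4-C7 and N6-C2 form, giving `C[C@@]1(CC#N)C=NNC1`. The substituted carbon at nitrogen path is drawn as `[CH:4]#[N+:8][NH-:6].C[C:7](CC#N)=[CH2:2]>>C[C@:7]1(CC#N)[NH:6][N:8]=[CH:4][CH2:2]1`. There C4-C2 and N6-C7 form, giving `C[C@@]1(CC#N)CC=NN1`.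

Now walk round each product. Each holds a ring of five atoms. In the one, the ring runs C7, C4, N8, N6, C2 and back to C7. In the other, it runs C7, N6, N8, C4, C2 and back to C7. That is where the names come from: C7 is the substituted carbon, and its new partner is carbon on one path and nitrogen on the other. On either path C7-C2 drops to a single bond, C4-N8 drops from a triple to a double bond, and the cyanomethyl group stays outside the ring.

A word on terms for what comes next: bond orders are Wiberg bond orders in the IAO basis and charges are IAO charges, at B3LYP-D3(BJ)/def2-SVP. Three questions are open. How far have the new bonds come at each transition state? How high is each barrier? And what sets the two transition states apart?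

Begin with the geometry. The calculation has C4-C7 at 2.31 Å and N6-C2 at 2.34 Å at the transition state of the substituted carbon at carbon path. Do the two new bonds keep pace here? At the transition state of the substituted carbon at carbon path, C4-C7 and N6-C2 are about equally far along. Turning to the other orientation, the optimised structure has C4-C2 at 2.29 Å and N6-C7 at 2.46 Å at the transition state of the substituted carbon at nitrogen path. Where does each saddle point stand along its own path? The transition state is early in both paths.

For the energies, the level is ωB97M-V/def2-TZVP//B3LYP-D3(BJ)/def2-SVP in the gas phase, the energies are given in electronic energy and a barrier is counted from the separated molecules, unless something else is named. Both paths now have a barrier to compare, and in the calculation from the substituted carbon at carbon path to the substituted carbon at nitrogen path the barrier in electronic energy above the separated molecules at ωB97M-V/def2-TZVP//B3LYP-D3(BJ)/def2-SVP in the gas phase goes down by 1.3 kcal/mol, from 9.1 kcal/mol to 7.8 kcal/mol. As the verdict on the fork, the substituted carbon at nitrogen path is favoured over the substituted carbon at carbon path, of the paths computed.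

What sets the two transition states apart? Take the reacting ends one at a time. C4 forms a new bond to carbon on both paths, so its charge is a natural place to start. The charge on C4 at the transition state of the substituted carbon at carbon path, -0.14 e, and that at the transition state of the substituted carbon at nitrogen path, -0.13 e, are about the same. What about N6, the other reacting end? The charge on N6 at the transition state of the substituted carbon at carbon path, -0.35 e, is more positive than that at the transition state of the substituted carbon at nitrogen path, -0.38 e.

And how do the two products compare with the starting pair? The reaction energy in electronic energy between the separate, relaxed molecules of the two sides at ωB97M-V/def2-TZVP//B3LYP-D3(BJ)/def2-SVP in the gas phase on the substituted carbon at carbon path, -67.0 kcal/mol, is higher than that on the substituted carbon at nitrogen path, -69.5 kcal/mol. One closing comparison sets the two barriers side by side again: the barrier in electronic energy above the separated molecules at B3LYP-D3(BJ)/def2-SVP in the gas phase on the substituted carbon at nitrogen path, 4.1 kcal/mol, is lower than that on the substituted carbon at carbon path, 5.7 kcal/mol.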